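The structures as drawn are `O=C/C(C)=C/CC/C(C)=C/[CH:3]=[CH:6]/C(N1CCOCC1)=O.[CH:1]1=[CH:8][CH:9]=[CH:7]C1.c1c(cc(cc1C(F)(F)F)C(F)(F)F)NC(=S)Nc1cc(C(F)(F)F)cc(C(F)(F)F)c1>>C1CN(C(=O)[C@@H:6]2[C@@H:3](/C=C(\C)CC/C=C(\C)C=O)[C@@H:1]3[CH:8]=[CH:9][C@H:7]2C3)CCO1.c1c(cc(C(F)(F)F)cc1C(F)(F)F)NC(Nc1cc(C(F)(F)F)cc(C(F)(F)F)c1)=S`. C6 of the substrate carries a carbonyl group whose carbon is bonded to the nitrogen of a morpholine ring. C3 carries an alkene carbon, which is double-bonded to a carbon with a methyl group. Two methylene groups on, the chain holds another carbon-carbon double bond, with a methyl group and an aldehyde group on it, and this unit is drawn unchanged in the product. In the cyclopentadiene, C1 and C7 are both bonded to the ring's methylene carbon, and C8 and C9 lie between them. The diaryl thiourea has a nitrogen-hydrogen group on each side of its thiocarbonyl carbon, and each of its aryl groups bears two trifluoromethyl groups. It is drawn unchanged on both sides of the arrow.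

C3-C1 forms and C6-C7 forms. C3-C6, C1-C8 and C9-C7 each drop to a single bond, while C8-C9 becomes a double bond. In the product, C1 and C7 remain joined through the methylene carbon, and C3 and C6 keep their substituents. Read left to right, the step is a Diels-Alder reaction of an unsaturated carbonyl compound with a thiourea beside it. Behind both energies and geometries stands the neural network potential OrbMol v2. The potential stands in for ωB97M-V with def2-TZVPD. A small network taught on similar steps at the potential's target DFT level corrected geometries and energies alike.

The Wiberg bond orders were taken from GFN2-xTB. At the transition state, which of the forming bonds is the longer, and how far has each one come? How far have the drawn double bonds changed, and what has happened to C8-C9? In the calculated structure, C6-C7 in the transition structure, 2.29 Å, is longer than C3-C1, 2.09 Å. Between these carbons the calculation places C3-C1 with a bond order of 0.37 in the transition state and C6-C7 with a bond order of 0.28. The alkene unit of the substrate has C3-C6 with a bond order of 1.40. Within the cyclopentadiene ring stand C1-C8 with a bond order of 1.43, C8-C9 with a bond order of 1.41 and C9-C7 with a bond order of 1.48. The product shows C3-C1 at 1.57 Å at the path's end and a C6-C7 distance of 1.57 Å at the end of the path.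

How high does the barrier lie, and where does the step finish? For the energies, gas-phase electronic energy is meant, counted from the starting minimum; in that minimum the molecules form a single complex. The step has a barrier that comes to 22.2 kcal/mol. On the product side stands a -16.3 kcal/mol reaction energy from start to end of the path, with the products together as one complex. Just one starting arrangement and conformer of the partners was followed. Not drawn is a hydrogen bond at all three points, from a hydrogen on nitrogen of the diaryl thiourea to a carbonyl oxygen (two bonds from C6). Not drawn is a hydrogen bond at all three points, from another hydrogen on nitrogen of the diaryl thiourea to a carbonyl oxygen (two bonds from C6). The carbonyl group on the alkene lies under the diene (endo), and the other approach is not told here.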